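`CCOC(=O)[C:4]1=[C:9](c2ccccc2)[O:10][C:2](=[O:8])[C:7]1=[O:3]`

An ethyl ester group sits on C4 and a phenyl group on C9, and a double bond joins these two carbons. Next to C9 stands the ring oxygen O10, which links it to C2, a carbonyl carbon bearing O8. C2 is bonded to C7, a second carbonyl carbon bearing O3, and C7 is bonded to C4 as well. The reactant `CCOC(=O)[C:4]1=[C:9](c2ccccc2)[O:10][C:2](=[O:8])[C:7]1=[O:3]` is thus built on a five-membered ring. In this step two bonds break, O10-C2 and C2-C7. C2 leaves with O8 as carbon monoxide, `[C-]#[O+]`, and the open chain `CCOC(=O)[C:4](=[C:7]=[O:3])[C:9](=[O:10])c1ccccc1` stays behind. In that chain O10-C9 rises to a double bond and C4-C9 drops to a single bond. C7-C4 rises to a double bond, and C4, C7 and O3 make up a ketene unit that carries the ester group on C4.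

From these structures one would expect both ring bonds to break unevenly in a single stage through one transition state. The forecaster reasoned that O10-C2 would be the weaker bond because O10 could readily turn into a carbonyl oxygen as that bond loosened. C2-C7 was thought to hang on until C2 had taken on triple-bond character toward O8. O10-C2 should therefore lengthen first, with C2-C7 lagging. The forecaster reasoned that expelling carbon monoxide from the conjugated ring would not be strongly favourable in electronic energy alone, and it judged the transition state to be central. The forecaster reasoned that an extrusion of this kind would need heating, and it inferred its estimate of the barrier from that.

Two conventions apply along the path: energies are given in electronic energy at B3LYP-D3(BJ)/def2-SVP in the gas phase, unless something else is named, and a barrier is counted from the minimum at the reactant end of the path, and bond orders are Wiberg bond orders in the IAO basis. The atoms to watch on the climb are C2 and its two ring neighbours, O10 and C7. 24% into the stretch of the path in which the bonds change, the electronic energy at B3LYP-D3(BJ)/def2-SVP in the gas phase stands at 23.7 kcal/mol above the minimum at the reactant end of the path; O10-C2 is 1.79 Å long (bond order 0.51), C2-C7 is 1.77 Å long (0.69).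

The next place to look is the top of the energy profile. The transition state comes at 49% of the stretch of the path in which the bonds change. The calculation finds a 31.2 kcal/mol barrier in electronic energy above the minimum at the reactant end of the path at B3LYP-D3(BJ)/def2-SVP in the gas phase. Beside it stands a 28.4 kcal/mol barrier in electronic energy above the minimum at the reactant end of the path at ωB97M-V/def2-TZVP//B3LYP-D3(BJ)/def2-SVP in the gas phase. On the height of the climb, the blind forecast of 31.0 kcal/mol for the barrier in electronic energy above the minimum at the reactant end of the path at B3LYP-D3(BJ)/def2-SVP in the gas phase came out 0.2 kcal/mol too low, which counts as a hit. The blind forecast that the transition state would be central does not hold: judged by how far the bond changes have come, the transition state is late.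

Past the saddle point, the eye goes back to what still ties C2 to O10 and C7. 73% into the stretch of the path in which the bonds change, the electronic energy at B3LYP-D3(BJ)/def2-SVP in the gas phase stands at 29.0 kcal/mol above the minimum at the reactant end of the path; O10-C2 is 2.30 Å long (bond order 0.12), C2-C7 is 2.40 Å long (0.13).

Now the sequence of the two ring bonds. O10-C2 reaches half of its change at 26% of the stretch of the path in which the bonds change, and C2-C7 reaches half of its change at 42% of that stretch. The blind forecast that O10-C2 would change before C2-C7 along the path holds: along the path C2-C7 lags behind O10-C2. As for the form of the whole path, the forecast that the path would run in one stage holds: the path runs in one stage.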